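The bonds to be made and broken can be read from `C/[N:1]=[CH:3]/[O:6][C:7](=O)c1ccncc1>>C[N:1]([CH:3]=[O:6])[C:7](=O)c1ccncc1`: N1-C7 has to form and O6-C7 has to break. The step drawn here, read from left to right, is a Mumm rearrangement. One molecule stands on each side of the arrow, and the two sides hold the same atoms. On the left, a methyl group sits on N1, and N1 is joined to C3 by a double bond. N1 carries no hydrogen and has these two neighbours alone. C3 is a carbon with one hydrogen, and its remaining partner is O6, through a single bond. O6 bridges two carbons, C3 and C7. C7 is the carbon of an acyl group: it bears a doubly bonded oxygen, which carries no label and keeps its bond throughout, and it is attached to a pyridine ring. That ring has six atoms, five carbons and one nitrogen, and C7 stands on the ring carbon opposite the ring nitrogen. No bond of the ring changes in this step. C7 is the atom that changes partners: it is bonded to O6 on the left and to N1 on the right, so the acyl group passes from oxygen to nitrogen. Two further bonds change in the same step. C3-O6 rises to a double bond and C3-N1 drops to a single bond. The product is an imide: N1 now bears three carbons, the methyl carbon, C3 and C7; C3 is a formyl carbon, with its hydrogen and a double bond to O6; C7 keeps its doubly bonded oxygen and its ring. Both barriers are electronic energies in the gas phase, counted from the reactant at its lowest located minimum, on geometries from B3LYP-D3(BJ)/def2-SVP. From B3LYP-D3(BJ)/def2-SVP to ωB97M-V/def2-TZVP this step's barrier goes from 22.0 kcal/mol to 23.8 kcal/mol: by +1.8 kcal/mol. In its class, 96 steps computed alike, the same change comes to +1.9 kcal/mol in the median and to between +0.8 kcal/mol and +2.7 kcal/mol in eight of ten: this step lies inside that span. Add the class's median to a barrier at B3LYP-D3(BJ)/def2-SVP: in eight of ten or more of these steps the sum lay within 1.1 kcal/mol of the barrier at ωB97M-V/def2-TZVP; on a next step of the class allow for as much. This step's own sum, 23.9 kcal/mol, misses its barrier at ωB97M-V/def2-TZVP by 0.1 kcal/mol: within the allowance; with nothing added the two barriers lie 1.8 kcal/mol apart; this step is itself among the 96 steps counted.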